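When you say the barrier of this step, which number do you mean?

Good question, and we start from the structures. The step as drawn is `COC(OC)[C:3](=[O:5])[CH2:1][C:4](=[O:6])[O-:2]>>COC(OC)[C:3]([O-:5])=[CH2:1].[C:4](=[O:6])=[O:2]`. Look at what sits around the reacting atoms. C4 is the carboxylate carbon, carrying O6 and the negatively charged O2. It is joined to the methylene carbon C1. On the other side of C1 stands the ketone carbon C3, with O5 on it, and C3 in turn bears a carbon with two methoxy groups.

The step drawn here, read from left to right, is a loss of carbon dioxide from a beta-keto carboxylate.

Reading across the arrow, C4-C1 breaks and `[O:6]=[C:4]=[O:2]` leaves. C1-C3 rises to a double bond, C3-O5 drops to a single bond, and O2-C4 rises to a double bond. The negative charge now stands on O5 in `C=C([O-])C(OC)OC`.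

Two questions are open. How high does the saddle point between these two ends stand above the reactant? And does that height stay put when the level of theory changes? One saddle point can carry several numbers, each correct in its own setting, so the setting has to travel with the number.

Here is the setting we use. Unless something else is named, an energy here is an electronic energy at ωB97M-V/def2-TZVP on geometries from B3LYP-D3(BJ)/ma-def2-SVP (with p functions on hydrogen) in a conductor-like polarizable continuum model of water and a barrier is counted from the reactant at its lowest located minimum; the geometries were optimised in that medium too. On that footing the step has a barrier of 21.3 kcal/mol in electronic energy above the reactant at its lowest located minimum at ωB97M-V/def2-TZVP//B3LYP-D3(BJ)/ma-def2-SVP (with p functions on hydrogen) in a conductor-like polarizable continuum model of water.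

Now hold the structures still and change only the level of theory. Level after level on the same structures (the saddle point and the minima on both sides, from B3LYP-D3(BJ)/ma-def2-SVP (with p functions on hydrogen)), the barrier in electronic energy above the reactant at its lowest located minimum in a conductor-like polarizable continuum model of water reads 21.7 kcal/mol at B3LYP-D3(BJ)/ma-def2-SVP (with p functions on hydrogen), 17.7 kcal/mol at B3LYP-D3(BJ)/def2-TZVP, 20.9 kcal/mol at PBE0-D3(BJ)/def2-TZVP, 21.4 kcal/mol at ωB97X-D/def2-TZVP and 21.3 kcal/mol at ωB97M-V/def2-TZVP.

Last, where does the step lead? The step has a reaction energy that comes to 17.1 kcal/mol in electronic energy between the minima at the two ends of the path at ωB97M-V/def2-TZVP//B3LYP-D3(BJ)/ma-def2-SVP (with p functions on hydrogen) in a conductor-like polarizable continuum model of water. The path has a reaction energy that comes to 19.6 kcal/mol in electronic energy between the minima at the two ends of the path at B3LYP-D3(BJ)/ma-def2-SVP (with p functions on hydrogen) in a conductor-like polarizable continuum model of water.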